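`COC(=O)[C:8]([CH2:9][C@@H:3](OC)[CH:7]=[CH2:2])=[CH2:5]`

How much does the barrier of this step depend on the level of theory?

The bonds at stake are C2-C5, which has to form, and C3-C9, which has to break, in the step `COC(=O)[C:8]([CH2:9][C@@H:3](OC)[CH:7]=[CH2:2])=[CH2:5]>>COC(=O)[C:8](=[CH2:9])[CH2:5][CH2:2]/[CH:7]=[CH:3]/OC`. Let us read it off the structures. C2 is the terminal carbon of the double bond C2-C7, and C7 is joined to C3, which carries the methoxy group. C5 is the terminal carbon of the double bond C8-C5, and C8 carries the ester group. C9 is the methylene carbon between C3 and C8, so the chain runs C2, C7, C3, C9, C8, C5. C2-C5 closes the two ends of that chain and C3-C9 is lost. C7-C3 rises to a double bond and C9-C8 rises to a double bond, while C2-C7 drops to a single bond and C8-C5 drops to a single bond. The step drawn here, read from left to right, is a Cope rearrangement.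

At the saddle point the reacting atoms form a ring of six atoms, in the chair shape. That saddle point and the minima on both sides were optimised at B3LYP-D3(BJ)/def2-SVP, and every other level here is a single point on those geometries. Your question then comes in three parts. What does going from that level to each of the others do to the barrier? What barrier stands at each level? And what reaction energy? The setting, unless another is named: electronic energy, B3LYP-D3(BJ)/def2-SVP, the gas phase, with a barrier measured from the reactant at its lowest located minimum.

Start with the other level on the same basis set: in electronic energy in the gas phase, the change from B3LYP-D3(BJ)/def2-SVP to B3LYP/def2-SVP//B3LYP-D3(BJ)/def2-SVP raises the barrier, counted from the reactant at its lowest located minimum, by 2.0 kcal/mol. Now take a second functional on two basis sets, each in turn. On the first of them, in electronic energy in the gas phase, the change from B3LYP-D3(BJ)/def2-SVP to M06-2X/6-311+G(d,p)//B3LYP-D3(BJ)/def2-SVP raises the barrier, counted from the reactant at its lowest located minimum, by 2.9 kcal/mol. On the second, in electronic energy in the gas phase, the change from B3LYP-D3(BJ)/def2-SVP to M06-2X/6-31G(d)//B3LYP-D3(BJ)/def2-SVP raises the barrier, counted from the reactant at its lowest located minimum, by 1.8 kcal/mol. The last level has a functional and a basis set of its own, and there in electronic energy in the gas phase, the change from B3LYP-D3(BJ)/def2-SVP to ωB97M-V/def2-TZVP//B3LYP-D3(BJ)/def2-SVP raises the barrier, counted from the reactant at its lowest located minimum, by 5.6 kcal/mol.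

With the shifts told, what are the barriers themselves? Level after level on the same structures (the saddle point and the minima on both sides, from B3LYP-D3(BJ)/def2-SVP), the barrier in electronic energy above the reactant at its lowest located minimum in the gas phase reads 27.8 kcal/mol at B3LYP-D3(BJ)/def2-SVP, 29.8 kcal/mol at B3LYP/def2-SVP, 30.7 kcal/mol at M06-2X/6-311+G(d,p), 29.6 kcal/mol at M06-2X/6-31G(d) and 33.4 kcal/mol at ωB97M-V/def2-TZVP.

Now the other end of the path, the product `C=C(CC/C=C/OC)C(=O)OC` set against the reactant `C=C[C@@H](CC(=C)C(=O)OC)OC`. The geometry's own level has a -3.8 kcal/mol reaction energy at B3LYP-D3(BJ)/def2-SVP in the gas phase, in electronic energy, between the reactant and the product, each at its lowest located minimum. The other level on the same basis set carries a -5.0 kcal/mol reaction energy at B3LYP/def2-SVP//B3LYP-D3(BJ)/def2-SVP in the gas phase, in electronic energy, between the reactant and the product, each at its lowest located minimum. The second functional has a -2.9 kcal/mol reaction energy at M06-2X/6-311+G(d,p)//B3LYP-D3(BJ)/def2-SVP in the gas phase, in electronic energy, between the reactant and the product, each at its lowest located minimum on its first basis set and a -3.5 kcal/mol reaction energy at M06-2X/6-31G(d)//B3LYP-D3(BJ)/def2-SVP in the gas phase, in electronic energy, between the reactant and the product, each at its lowest located minimum on its second. The last level carries a -2.5 kcal/mol reaction energy at ωB97M-V/def2-TZVP//B3LYP-D3(BJ)/def2-SVP in the gas phase, in electronic energy, between the reactant and the product, each at its lowest located minimum.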